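The reacting atoms of this bicyclic lactone stand beside a ring carbonyl and a carbon bearing both chlorine and a methyl ester group: `COC(=O)[C@@]1(Cl)C[C@@H:1]2[CH:5]=[CH:6][C@H:7]1[C:4](=O)[O:9]2>>O=[C:4]=[O:9].COC(=O)[C@@]1(Cl)C[CH:1]=[CH:5][CH:6]=[CH:7]1`. The step drawn here, read from left to right, is a retro-Diels-Alder loss of carbon dioxide from the bicyclic adduct of a 2-pyrone and an alkene.

The left side is one molecule, `COC(=O)[C@@]1(Cl)C[C@@H:1]2[CH:5]=[CH:6][C@H:7]1[C:4](=O)[O:9]2`. Its two bridgehead carbons are C1 and C7, each with one hydrogen. C1 carries the ring oxygen O9, the alkene carbon C5 and a methylene group. C7 carries the carbonyl carbon C4, the alkene carbon C6 and the ring carbon that holds the chlorine and the methyl ester group. Three bridges of two atoms each join the bridgeheads: the alkene pair, the lactone pair, and the methylene with its chlorine-bearing neighbour. The right side is two molecules, carbon dioxide, `O=[C:4]=[O:9]`, and the ring compound `COC(=O)[C@]1(Cl)[CH:7]=[CH:6][CH:5]=[CH:1]C1`, whose carbon ring has six members. Two bonds break, C7-C4 and C1-O9, and no new pair of atoms is joined. C7-C6 rises to a double bond, C5-C1 rises to a double bond, and C6-C5 drops to a single bond. O9-C4 rises to a double bond, and C4, O9 and the carbonyl oxygen on C4 make up the carbon dioxide.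

One set of geometries, optimised at B3LYP-D3(BJ)/def2-SVP, serves both levels; the comparison is of electronic energies in the gas phase; by reaction energy is meant the difference between the separate, relaxed molecules of the two sides. At B3LYP/def2-SVP this step's reaction energy is -12.7 kcal/mol; at B3LYP-D3(BJ)/def2-SVP it is -6.2 kcal/mol; the shift is +6.5 kcal/mol. Among the 384 steps counted for this class, the same change of level shifts the reaction energy by +6.2 kcal/mol in the median, by +5.5 kcal/mol to +7.2 kcal/mol in eight of ten; this step, one of those counted, lies inside that span. For a further step of this class, the reaction energy at B3LYP-D3(BJ)/def2-SVP is estimated as the one at B3LYP/def2-SVP plus 6.2 kcal/mol, allowing 1.0 kcal/mol (how far that span reaches from its median); it is the shift's spread that the margin measures: how near either level comes to the true value is another matter. Applied to this step, the rule turns -12.7 kcal/mol into -6.5 kcal/mol (plus 6.2 kcal/mol); the value computed at B3LYP-D3(BJ)/def2-SVP is -6.2 kcal/mol; the difference, 0.3 kcal/mol, is inside the margin.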